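`CC(C)(C)[N:7]=[N+:1]=[N-:4].FC(F)(F)[C:5]#[CH:3]>>CC(C)(C)[n:7]1[n:1][n:4][cH:3][c:5]1C(F)(F)F`

`c1ccc(C[N:7]=[N+:1]=[N-:4])cc1.FC(F)(F)[C:5]#[CH:3]>>FC(F)(F)[c:5]1[n:7](Cc2ccccc2)[n:1][n:4][cH:3]1`

As drawn, from left to right, either reaction is a 1,3-dipolar cycloaddition of an azide to an alkyne.

The tert-butyl member and the benzyl member share one alkyne, a terminal alkyne whose triple bond joins C5 and C3: C3 carries a hydrogen and C5 carries a trifluoromethyl group. Each azide has a chain of three nitrogen atoms, N7, N1 and N4, drawn with a formal positive charge on the central N1 and a formal negative charge on the terminal N4. Two bonds form in each reaction, N7-C5 and N4-C3, joining the two ends of the azide chain to the two alkyne carbons. No bond breaks as drawn: all atoms joined in the reactants stay joined in the products. The new bonds close a five-membered ring of N7, N1, N4, C3 and C5.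

The one group that is changed sits on N7, directly on an atom that gains a bond. In the tert-butyl member, N7 carries a quaternary carbon bearing three methyl groups. In the benzyl member, N7 carries a methylene carbon bearing a phenyl ring. Each product is a triazole with three adjacent ring nitrogens. The varied group stays on N7, the trifluoromethyl group stands on the neighbouring ring atom C5, and the hydrogen on C3 lies next to N4.

Gaps of 1.0 kcal/mol or less are left uncalled; one set of geometries, from B3LYP-D3(BJ)/def2-SVP, serves both levels; for either member a barrier is the height above the separated molecules; electronic energy and the gas phase hold for every barrier here.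

At B3LYP-D3(BJ)/def2-SVP the calculation gives 9.7 kcal/mol for the tert-butyl member and 7.8 kcal/mol for the benzyl member, a gap of 1.9 kcal/mol with the benzyl member as the lower.

At B3LYP-D3(BJ)/def2-TZVP one finds a barrier of 15.3 kcal/mol for the tert-butyl member and of 13.4 kcal/mol for the benzyl member: the two lie 1.9 kcal/mol apart, and the benzyl member has the lower barrier.

Going from B3LYP-D3(BJ)/def2-SVP to B3LYP-D3(BJ)/def2-TZVP, the barrier of the tert-butyl member moves by +5.6 kcal/mol, that of the benzyl member by +5.6 kcal/mol; the gap, the benzyl member's barrier less the tert-butyl member's, stays at -1.9 kcal/mol: no move, to the tenth.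

For the 420 pairs counted in this class, which 327 reactions make up, the same change of level moves a barrier by 3.9 kcal/mol in the median and a pair's gap by 0.3 kcal/mol, sizes without sign; eight of ten gaps move by 0.7 kcal/mol or less; of the 226 pairs whose gap is called at B3LYP-D3(BJ)/def2-SVP, the order is kept at B3LYP-D3(BJ)/def2-TZVP by 183, turned round by 1 and too close to call for 42; the count holds this pair too.

If a further pair of this class is in question, take the gap at B3LYP-D3(BJ)/def2-SVP as the estimate of the gap at B3LYP-D3(BJ)/def2-TZVP, usually to within 0.7 kcal/mol; a single barrier is another matter: its median move, 3.9 kcal/mol, is at least twice the gap's, 0.3 kcal/mol; none of these numbers says how accurate either level is.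

For this pair the gap's move is 0.0 kcal/mol: within the 0.7 kcal/mol of eight in ten; the pair's order holds: the benzyl member has the lower barrier at B3LYP-D3(BJ)/def2-SVP and at B3LYP-D3(BJ)/def2-TZVP.

How often such an estimate holds was counted on some computed cases of the class; for further cases it may hold less often.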